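`[CH:8]#[N+:2][S-:4].C/[N:9]=[CH:5]/CC(F)(F)F>>C[N:9]1[CH:8]=[N:2][S:4][C@H:5]1CC(F)(F)F` and `N#CC[C:8]#[N+:2][S-:4].C/[N:9]=[CH:5]/CC(F)(F)F>>C[N:9]1[C:8](CC#N)=[N:2][S:4][C@H:5]1CC(F)(F)F`.

The pair shown is made of two reactions of a single class: each time, from left to right as drawn, a 1,3-dipolar cycloaddition of a nitrile sulfide to an imine. The hydrogen member and the cyanomethyl member share one imine on the left-hand side, with a methyl group on N9 and a trifluoroethyl group on C5 of the N9-C5 double bond. Its partner in each is a nitrile sulfide in which C8 is triple-bonded to N2, N2 carries a positive formal charge and the terminal S4 a negative one. The right-hand side of each reaction is a single uncharged molecule with a five-membered ring made of N9, C8, N2, S4 and C5. This right-hand side has two bonds that the left-hand side lacks: C8-N9 and S4-C5. No bond between the labelled atoms is gone outright: C8-N2, triple on the left, is a double bond on the right, and N9-C5 drops to a single bond. The one group that is changed stands on C8: the hydrogen member has a hydrogen there, the cyanomethyl member a cyanomethyl group joined through its methylene carbon. On the left-hand side this group sits on C8 of the triple bond; on the right-hand side it sits on C8 in the ring, between N9 and N2. On both sides it is therefore attached directly to an atom whose bonds change, and the cyano group of the cyanomethyl member lies further off, beyond the methylene carbon.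

Two reaction energies within 1.0 kcal/mol of each other are too close to call; otherwise the more negative one is named as the lower; neither the kind of energy nor the medium changes: each number is an electronic reaction energy in the gas phase; either member's reaction energy is a difference between the separate, relaxed molecules of the two sides: right-hand side less left-hand side; the structures of reactants and products were optimised once, at B3LYP-D3(BJ)/def2-SVP, and both levels use them. The hydrogen member has a reaction energy of -37.2 kcal/mol at B3LYP/def2-SVP, the cyanomethyl member one of -38.2 kcal/mol, 1.0 kcal/mol from each other: no lower member is named. The hydrogen member's reaction energy at B3LYP-D3(BJ)/def2-SVP amounts to -44.8 kcal/mol, the cyanomethyl member's to -48.0 kcal/mol; the cyanomethyl member's reaction energy is the lower of the two, by 3.2 kcal/mol. The difference, the cyanomethyl member's reaction energy less the hydrogen member's, is what a formal exchange would cost or give: the cyanomethyl member's reaction forwards together with the hydrogen member's backwards. Putting B3LYP-D3(BJ)/def2-SVP in place of B3LYP/def2-SVP shifts the hydrogen member's reaction energy by -7.6 kcal/mol and the cyanomethyl member's by -9.8 kcal/mol; the difference reads -1.0 kcal/mol at B3LYP/def2-SVP and -3.2 kcal/mol at B3LYP-D3(BJ)/def2-SVP and so changes by 2.2 kcal/mol. The count for this class covers 71 pairs built from 58 reactions: signs aside, the median is 9.8 kcal/mol for a reaction energy's shift and 1.6 kcal/mol for a difference's change, and 2.1 kcal/mol bounds the change in eight pairs out of ten; a lower member can be named at B3LYP/def2-SVP in 50 pairs: at B3LYP-D3(BJ)/def2-SVP the same member is lower in 41, the other in 2, and the call is too close in 7; the pairs counted for the class include this pair. For one more pair from the class, take the difference as it stands at B3LYP/def2-SVP and use that value at B3LYP-D3(BJ)/def2-SVP: eight pairs out of ten stay within 2.1 kcal/mol; the ranking is kept in 41 of 50 ranked pairs; single reaction energies are shifted at least twice as much, 9.8 kcal/mol against 1.6 kcal/mol in the median; the accuracy of either level is not what these counts test. Held against that rule, this pair's difference changes by 2.2 kcal/mol, outside the rule's 2.1 kcal/mol; at B3LYP/def2-SVP no lower member can be named, while at B3LYP-D3(BJ)/def2-SVP the cyanomethyl member lies lower.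

How often such an estimate holds was counted on some computed cases of the class; for further cases it may hold less often.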